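The diene `[CH2:4]=[CH:3]/[CH:2]=[CH:6]/C(F)(F)F` carries a trifluoromethyl group on C6, one end of its four-carbon chain, while the other end, C4, is an unsubstituted methylene. The partner `O=C1[CH:7]=[CH:5]C(=O)N1C1CC1` is a five-membered cyclic imide with a cyclopropyl group on nitrogen; each of its alkene carbons, C5 and C7, stands next to a carbonyl group. With labels the step is `FC(F)(F)/[CH:6]=[CH:2]/[CH:3]=[CH2:4].O=C1N(C2CC2)C(=O)[CH:5]=[CH:7]1>>O=C1N(C2CC2)C(=O)[C@H:5]2[C@H:6](C(F)(F)F)[CH:2]=[CH:3][CH2:4][C@@H:7]12`. Two bonds form: C4-C7 is a new bond and C6-C5 is a new bond. C3-C2 rises to a double bond, and each of C4-C3, C2-C6 and C7-C5 drops to a single bond. At the saddle point the reacting atoms form a ring of six atoms, and the approach is exo. The saddle point and the minima on both sides were optimised at B3LYP-D3(BJ)/def2-SVP; each further level enters as a single point on those structures. How high is the barrier, and how does its value depend on the level that evaluates it? For the energies, what follows is electronic energy at B3LYP-D3(BJ)/def2-SVP in the gas phase wherever nothing else is named, with each barrier counted from the separated molecules. The dispersion term comes as the opening item: at B3LYP-D3(BJ)/def2-SVP, in electronic energy, the D3(BJ) dispersion term lowers the barrier, counted from the separated molecules, by 11.4 kcal/mol. Next the basis set is exchanged: going from B3LYP-D3(BJ)/def2-SVP to B3LYP-D3(BJ)/6-31G(d)//B3LYP-D3(BJ)/def2-SVP, in electronic energy in the gas phase, moves the barrier, counted from the separated molecules, by 0.5 kcal/mol, which counts as about the same. With the triple-zeta set, going from B3LYP-D3(BJ)/def2-SVP to B3LYP-D3(BJ)/def2-TZVP//B3LYP-D3(BJ)/def2-SVP, in electronic energy in the gas phase, raises the barrier, counted from the separated molecules, by 5.3 kcal/mol. The remaining two levels are taken in turn. Going from B3LYP-D3(BJ)/def2-SVP to M06-2X/6-31G(d)//B3LYP-D3(BJ)/def2-SVP, in electronic energy in the gas phase, raises the barrier, counted from the separated molecules, by 2.7 kcal/mol. Going from B3LYP-D3(BJ)/def2-SVP to M06-2X/6-311+G(d,p)//B3LYP-D3(BJ)/def2-SVP, in electronic energy in the gas phase, raises the barrier, counted from the separated molecules, by 5.3 kcal/mol. What, then, are the barriers themselves? At the geometry's own level the step has a barrier in electronic energy above the separated molecules at B3LYP-D3(BJ)/def2-SVP in the gas phase that comes to 10.1 kcal/mol. Leaving out the dispersion term yields a barrier in electronic energy above the separated molecules at B3LYP/def2-SVP//B3LYP-D3(BJ)/def2-SVP in the gas phase that comes to 21.5 kcal/mol. The two other basis sets follow, beginning with a barrier in electronic energy above the separated molecules at B3LYP-D3(BJ)/6-31G(d)//B3LYP-D3(BJ)/def2-SVP in the gas phase that comes to 9.6 kcal/mol. Then comes a barrier in electronic energy above the separated molecules at B3LYP-D3(BJ)/def2-TZVP//B3LYP-D3(BJ)/def2-SVP in the gas phase that comes to 15.4 kcal/mol. The single points of the last two levels give a barrier in electronic energy above the separated molecules at M06-2X/6-31G(d)//B3LYP-D3(BJ)/def2-SVP in the gas phase that comes to 12.8 kcal/mol and a barrier in electronic energy above the separated molecules at M06-2X/6-311+G(d,p)//B3LYP-D3(BJ)/def2-SVP in the gas phase that comes to 15.4 kcal/mol.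

What does the step release on the way to `O=C1[C@H]2[C@H](C(F)(F)F)C=CC[C@H]2C(=O)N1C1CC1`? The geometry's own level yields a reaction energy in electronic energy between the separate, relaxed molecules of the two sides at B3LYP-D3(BJ)/def2-SVP in the gas phase that comes to -51.8 kcal/mol. Leaving out the dispersion term, the calculation finds a reaction energy in electronic energy between the separate, relaxed molecules of the two sides at B3LYP/def2-SVP//B3LYP-D3(BJ)/def2-SVP in the gas phase that comes to -41.1 kcal/mol. The two other basis sets give a reaction energy in electronic energy between the separate, relaxed molecules of the two sides at B3LYP-D3(BJ)/6-31G(d)//B3LYP-D3(BJ)/def2-SVP in the gas phase that comes to -50.7 kcal/mol and a reaction energy in electronic energy between the separate, relaxed molecules of the two sides at B3LYP-D3(BJ)/def2-TZVP//B3LYP-D3(BJ)/def2-SVP in the gas phase that comes to -41.9 kcal/mol. The remaining two levels give a reaction energy in electronic energy between the separate, relaxed molecules of the two sides at M06-2X/6-31G(d)//B3LYP-D3(BJ)/def2-SVP in the gas phase that comes to -56.8 kcal/mol and a reaction energy in electronic energy between the separate, relaxed molecules of the two sides at M06-2X/6-311+G(d,p)//B3LYP-D3(BJ)/def2-SVP in the gas phase that comes to -52.4 kcal/mol.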